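`COCc1cccc([C:7]#[N+:5][S-:8])c1.Br[C:9]#[CH:4]>>COCc1cccc(-[c:7]2[n:5][s:8][cH:4][c:9]2Br)c1`

`CCC(=O)c1cccc([C:7]#[N+:5][S-:8])c1.Br[C:9]#[CH:4]>>CCC(=O)c1cccc(-[c:7]2[n:5][s:8][cH:4][c:9]2Br)c1`

Read from left to right, both reactions drawn here are of one class: each is a 1,3-dipolar cycloaddition of a nitrile sulfide to an alkyne.

In the methoxymethyl member and the propanoyl member alike, the partner is bromoethyne and the reacting unit is the same chain of three atoms on a benzene ring. That chain is C7, N5 and S8: C7 is bonded to a ring carbon and triple-bonded to N5, N5 carries a formal positive charge and a single bond to S8, and S8 carries a formal negative charge. Bromoethyne has a triple bond between C9, which bears the bromine, and C4, which bears the hydrogen. Two bonds form in each reaction: C7-C9 joins the carbon end of the chain to the brominated alkyne carbon, and S8-C4 joins the sulfur end to the hydrogen-bearing carbon. No bond breaks. C7-N5 and C9-C4, each drawn triple in the reactants, stand in the product as bonds of a new ring. The one group that is changed stands on the benzene ring, at the carbon meta to the one that carries C7: on no reacting atom and next to none. In the methoxymethyl member it is a methylene carbon bonded to an oxygen with a methyl group; in the propanoyl member it is a carbonyl carbon bearing an ethyl group. Each product is a five-membered ring of C7, N5, S8, C4 and C9, with the bromine on C9 and the substituted benzene ring on C7.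

The barriers are told in electronic energy, in the gas phase; a gap is called only where it is larger than 1.0 kcal/mol; no structure is optimised anew for either level: the geometries are those of B3LYP-D3(BJ)/def2-SVP; a barrier means, for both members, the height above the separated molecules.

At B3LYP-D3(BJ)/def2-SVP, the methoxymethyl member has a barrier of 7.2 kcal/mol and the propanoyl member one of 9.1 kcal/mol, a gap of 1.9 kcal/mol with the methoxymethyl member as the lower.

For the methoxymethyl member the barrier at B3LYP-D3(BJ)/def2-TZVP is 9.0 kcal/mol, for the propanoyl member it is 10.4 kcal/mol; the gap is 1.4 kcal/mol, and the lower barrier is the methoxymethyl member's.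

The barriers move by +1.8 kcal/mol for the methoxymethyl member and by +1.3 kcal/mol for the propanoyl member between B3LYP-D3(BJ)/def2-SVP and B3LYP-D3(BJ)/def2-TZVP: the gap (the propanoyl member's barrier less the methoxymethyl member's) goes from +1.9 kcal/mol to +1.4 kcal/mol and so moves by 0.5 kcal/mol.

Taking the counted pairs of the class together, 312 pairs of 247 reactions, a single barrier moves by a median of 2.2 kcal/mol, the gap of a pair by a median of 0.2 kcal/mol, signs left aside; eight of ten gaps keep within 0.6 kcal/mol; where the gap is called at B3LYP-D3(BJ)/def2-SVP, in 99 pairs, the order holds at B3LYP-D3(BJ)/def2-TZVP in 81, turns in none and is too close to call in 18; the count holds this pair too.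

Should a further pair of this class come up, carry the gap over from B3LYP-D3(BJ)/def2-SVP to B3LYP-D3(BJ)/def2-TZVP unchanged and allow 0.6 kcal/mol, which covers eight cases of ten; the barriers themselves move at least twice as far: 2.2 kcal/mol in the median against 0.2 kcal/mol; what is counted is how the change of level carries through a pair, not the error of either level.

The gap of this pair moves by 0.5 kcal/mol, which lies within the 0.6 kcal/mol of eight in ten; and the order stands: the lower barrier is the methoxymethyl member's at B3LYP-D3(BJ)/def2-SVP and at B3LYP-D3(BJ)/def2-TZVP.

How often such an estimate holds was counted on some computed cases of the class; for further cases it may hold less often.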